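`[CH2:2]=[N+:3]=[N-:7].COC(=O)[C:8](NC(C)=O)=[CH2:9]`

Five reacting atoms make up the ring in which the bonds change: C2, N3 and N7 from diazomethane `C=[N+]=[N-]`, C8 and C9 from the alkene `C=C(NC(C)=O)C(=O)OC`. Labelled, the two are `[CH2:2]=[N+:3]=[N-:7]` and `COC(=O)[C:8](NC(C)=O)=[CH2:9]`. Note the ends. C2 and N7 are the two termini of the diazo unit, with N3 as its middle atom. C8 carries the ester group and the acetamido nitrogen; C9 is a bare methylene end. Each terminus of the diazo unit has to bond to one alkene carbon, and there are two ways to pair them up.

Pairing one is the substituted carbon at nitrogen path, `[CH2:2]=[N+:3]=[N-:7].COC(=O)[C:8](NC(C)=O)=[CH2:9]>>COC(=O)[C@@:8]1(NC(C)=O)[N:7]=[N:3][CH2:2][CH2:9]1`: C2-C9 forms and N7-C8 forms. C8 ends up bonded to N7 inside the ring, and the two ring methylene carbons are bonded to each other. Pairing two is the substituted carbon at carbon path, `[CH2:2]=[N+:3]=[N-:7].COC(=O)[C:8](NC(C)=O)=[CH2:9]>>COC(=O)[C@:8]1(NC(C)=O)[CH2:2][N:3]=[N:7][CH2:9]1`: C2-C8 forms and N7-C9 forms. Here C8 is bonded to both C2 and C9, and each ring nitrogen to one methylene carbon. Both products have a five-membered ring with a nitrogen-nitrogen double bond, and in both C2-N3 drops to a single bond, as does the bond between the alkene carbons.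

A convention before going on: by bond order is meant the Wiberg bond order in the IAO basis, at B3LYP-D3(BJ)/def2-SVP. Open points. What barrier does each pairing have from the same separated molecules? How far along is each transition state, and are the two new bonds evenly formed there? What energy does each product come to?

Take the substituted carbon at nitrogen path. C2-C9 has made 40% of its change in bond order at the transition state of the substituted carbon at nitrogen path, while N7-C8 has made 17% of its change in bond order. On average the two forming bonds stand at 29% of their change in bond order.

Now the same look at the substituted carbon at carbon path, with its own two new bonds. C2-C8 has made 33% of its change in bond order at the transition state of the substituted carbon at carbon path, and N7-C9 has made 40% of its change in bond order. On average the two forming bonds stand at 37% of their change in bond order.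

With both saddle points in hand, the heights. Barriers are counted from the separated molecules; unless something else is named they are given in electronic energy, in the gas phase, at ωB97M-V/def2-TZVP//B3LYP-D3(BJ)/def2-SVP. Setting the two side by side, from the substituted carbon at carbon path to the substituted carbon at nitrogen path the barrier in electronic energy above the separated molecules at ωB97M-V/def2-TZVP//B3LYP-D3(BJ)/def2-SVP in the gas phase goes down by 6.1 kcal/mol, from 15.2 kcal/mol to 9.1 kcal/mol. On the question of the barrier, the substituted carbon at nitrogen path is favoured over the substituted carbon at carbon path, of the paths computed.

Next, what sets the two saddle points apart. Where on the path do they stand? The transition state is early in both paths. How much bond making has happened by then? The mean share of their change in bond order that the two forming bonds have made at the transition state of the substituted carbon at carbon path, 37%, is larger than that at the transition state of the substituted carbon at nitrogen path, 29%. How evenly do the two new bonds come along? The synchronicity at the transition state of the substituted carbon at nitrogen path, 0.61, is smaller than that at the transition state of the substituted carbon at carbon path, 0.90. And on the substituted carbon at nitrogen path, which new bond has come further? C2-C9 is further along than N7-C8 at the transition state of the substituted carbon at nitrogen path.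

Then the products. The reaction energy in electronic energy between the separate, relaxed molecules of the two sides at ωB97M-V/def2-TZVP//B3LYP-D3(BJ)/def2-SVP in the gas phase on the substituted carbon at carbon path, -34.3 kcal/mol, is higher than that on the substituted carbon at nitrogen path, -36.6 kcal/mol.

One more pair of barriers to keep beside the gap above. The barrier in electronic energy above the separated molecules at B3LYP-D3(BJ)/def2-SVP in the gas phase on the substituted carbon at nitrogen path, 4.8 kcal/mol, is lower than that on the substituted carbon at carbon path, 13.0 kcal/mol.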